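`C/[C:9](N)=[CH:4]/[C:8](C)=[C:3](\C)N`

Student: What does one extra methyl group on C8 do to the barrier for closing this diene to a cyclobutene?

Look at the two reactants as drawn. The methyl member is `C/[C:9](N)=[CH:4]/[C:8](C)=[C:3](\C)N`, and the hydrogen member is `C/[C:9](N)=[CH:4]/[CH:8]=[C:3](\C)N`. In both, the chain of reacting atoms reads C9, C4, C8, C3. Each of the two outer carbons, C9 and C3, bears a methyl group and an amino group. C4 bears a hydrogen in both members. The one change sits on C8, an inner carbon of the chain. C8 is bonded to C3, one of the two atoms of the new bond, and it takes no new bonding partner itself.

Now compare reactant and product, for example in `C/[C:9](N)=[CH:4]/[C:8](C)=[C:3](\C)N>>C[C:9]1(N)[CH:4]=[C:8](C)[C:3]1(C)N`. C3-C9 forms, and a four-membered carbon ring results. C3-C8 drops to a single bond, C8-C4 rises to a double bond, and C9-C4 drops to a single bond. The varied group therefore stands on a carbon of the ring's double bond in the product.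

What would one expect from the structures alone? The forecaster reasoned that a methyl group on C8 would press against the groups on the neighbouring C3 and destabilise the reactant. It reasoned that this pressure would also twist the diene about the bond from C4 to C8, the motion that closure should demand. The forecaster argued as well that a methyl group should stabilise the alkene carbon developing at C8, and that part of the product's gain from its more substituted double bond would be felt at the transition state. It thought the added group would cost little in the ring, since C8 would remain a trigonal carbon. The forecaster expected the methyl member to have the lower barrier, by a moderate margin.

A word on conventions comes next: what follows is electronic energy at B3LYP-D3/TZVP in the gas phase wherever nothing else is named, with each barrier counted from the reactant as the data set optimised it on its own. The energies are the RGD1 data set's own, at B3LYP-D3/TZVP; the set assigned each saddle point to its reaction with a trained classifier and reports no path followed from any of them at a DFT level; bond orders and charges are ours, at B3LYP-D3(BJ)/def2-SVP on the data set's geometries. On the ranking of the two members: the blind forecast that the methyl member would have the lower barrier holds: the barrier in electronic energy at B3LYP-D3/TZVP in the gas phase (above the reactant as the data set optimised it on its own) for the hydrogen member, 49.0 kcal/mol, is higher than that for the methyl member, 45.1 kcal/mol. The calculation gives the difference directly: the barrier in electronic energy at B3LYP-D3/TZVP in the gas phase (above the reactant as the data set optimised it on its own) of the methyl member lies 3.9 kcal/mol below that of the hydrogen member. The blind forecast of 2.0 kcal/mol for the gap by which the methyl member would lie below the other, both barriers taken in electronic energy at B3LYP-D3/TZVP in the gas phase (above the reactant as the data set optimised it on its own), came out 1.9 kcal/mol too small, which counts as a hit.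

Turn to the saddle points themselves, where bond orders are Wiberg bond orders in the IAO basis, at B3LYP-D3(BJ)/def2-SVP on the data set's geometries. For the bond that closes the ring, the two members are about the same in the C3-C9 distance and the share of its change in bond order that C3-C9 has made, all at the transition state. As to where each saddle point lies between its two sides, the transition state is central in both members. That leaves the product side of the step, and there the reaction energy in electronic energy at B3LYP-D3/TZVP in the gas phase (between the molecules of the two sides, each as the data set optimised it on its own) for the hydrogen member, 25.6 kcal/mol, is higher than that for the methyl member, 18.5 kcal/mol.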